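Study notes on one step, for later. The forecaster saw the drawn structures, the bonds that change, the level, the medium and what was asked; it saw no number from the calculation. The drawing it had was this: `[N-:7]=[N+:1]=[CH2:5].N[CH:4]=O>>N[C:4](=O)[CH2:5]/[N:1]=[N:7]\[H]`. Naming the molecules: partner A is `[CH2:5]=[N+:1]=[N-:7]`, which bears N1, C5 and N7, and partner B is `N[CH:4]=O`, which bears H4 and C4.

Reading the drawing on my own account. In partner A, C5 is a methylene end joined to N1, and N1 is joined to the terminal N7. N1 carries the positive formal charge and N7 the negative one. In partner B, C4 carries the amino group, the carbonyl oxygen and H4. Comparing the two sides of the arrow, two bonds form, C5-C4 and N7-H4. One bond breaks, C4-H4. C5-N1 drops to a single bond, and the two nitrogens stay joined by a double bond as drawn. The amino group and the oxygen stay on C4.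

Now the forecaster's line of thought. The forecaster pictured one motion in which C5 would attach to C4 and H4 would pass from C4 to N7. It reasoned that the amino group on C4 would donate into the carbonyl and make C4 a poor partner for C5. The forecaster thought H4 would be a poorly acidic hydrogen and N7 only mildly basic, so that the transfer would cost energy. It expected the step to release energy overall, with a new carbon-carbon bond and a full nitrogen-nitrogen double bond in the product. The forecaster argued that C4, H4, N7 and C5 would all be engaged at once in a tight cyclic arrangement. It judged that a hydrogen transfer between carbon and nitrogen through such an arrangement would be expensive. The forecaster judged the barrier from these costs. For the lengths, the forecaster expected H4 to be shared evenly between C4 and N7. It expected C4-H4 to be stretched and N7-H4 to be somewhat longer than its final value. The forecaster assumed C5-C4 would be only partly made. The forecaster concluded that the transition state would be central on the path.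

Now to the calculation. The saddle point carries a single imaginary frequency of 697i cm-1. Along the path the bonds change in one stage.

Energies come next, and they need a convention: unless something else is named, an energy here is an electronic energy at ωB97M-V/def2-TZVP on geometries from B3LYP-D3(BJ)/def2-SVP in the gas phase, and a barrier is counted from the separated molecules. The 37.5 kcal/mol of electronic energy to distort partner A, the 22.0 kcal/mol of electronic energy to distort partner B and the electronic interaction energy of -23.5 kcal/mol between them add up to the barrier of 36.0 kcal/mol in electronic energy above the separated molecules at B3LYP-D3(BJ)/def2-SVP in the gas phase. The figure to carry forward is a barrier in electronic energy above the separated molecules at ωB97M-V/def2-TZVP//B3LYP-D3(BJ)/def2-SVP in the gas phase that comes to 39.5 kcal/mol. The blind forecast of 37.0 kcal/mol for the barrier in electronic energy above the separated molecules at ωB97M-V/def2-TZVP//B3LYP-D3(BJ)/def2-SVP in the gas phase came out 2.5 kcal/mol too low.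

On to the three bonds, beginning with the one that breaks. The path has C4-H4 at 1.12 Å at the reactant end of the path and then C4-H4 at 1.26 Å at the transition state. The forecast of 1.33 Å for C4-H4 came out 0.07 Å too long, which counts as a hit.

Then the bond that takes up the migrating atom. The path closes with N7-H4 at 1.05 Å at the product end of the path, and the saddle point has N7-H4 at 1.62 Å at the transition state. The forecast of 1.38 Å for N7-H4 came out 0.24 Å too short.

The carbon-carbon bond shows C5-C4 at 1.87 Å and C5-C4 at 1.51 Å at the product end of the path.

A convention again: by bond order is meant the Wiberg bond order in the IAO basis, by charge the IAO charge, at B3LYP-D3(BJ)/def2-SVP. The optimised saddle point shows an N7-H4 bond order of 0.27 at the transition state, a C5-C4 bond order of 0.55 and a C4-H4 bond order of 0.62. The bond between the methylene end and its nitrogen shows a C5-N1 bond order of 1.14.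

As for progress, C5-C4 has made 57% of its change in bond order, and N7-H4 has made 32% of its change in bond order. C4-H4 has made 30% of its change in bond order. Along the path N7-H4 and C4-H4 change together. The three forming and breaking bonds have made 40% of their change in bond order on average at the transition state. The blind forecast that the transition state would be central does not hold: the transition state is early.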